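As someone who makes molecules, I start with the drawing. Both paths begin with one molecule, `O=C(C(F)(F)F)[C@H:8]1[CH:6]=[CH:4][CH2:7]1`, a four-membered ring with one double bond and a ketone attached. The ketone stands on C8 and carries a trifluoromethyl group; C6 and C4 share the ring double bond, and C7 is the ring methylene. Both paths make the same changes. C8-C7 breaks, C8-C6 rises to a double bond, C4-C7 rises to a double bond, and C6-C4 drops to a single bond. The ring is gone and an open chain with two double bonds remains, with the ketone on C8 and a methylene end at C7. In both transition states the ketone's carbonyl group lies s-cis to the forming double bond C8-C6.

The fork lies at the new double bond C8-C6, which can come out in two forms. The Z-alkene path runs `O=C(C(F)(F)F)[C@H:8]1[CH:6]=[CH:4][CH2:7]1>>O=C(C(F)(F)F)/[CH:8]=[CH:6]\[CH:4]=[CH2:7]`, and the E-alkene path runs `O=C(C(F)(F)F)[C@H:8]1[CH:6]=[CH:4][CH2:7]1>>O=C(C(F)(F)F)/[CH:8]=[CH:6]/[CH:4]=[CH2:7]`. That leaves three plain questions. How far has the breaking bond come at each transition state? How high is each barrier? Is there a gap between the two paths, and where does it show?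

To follow the ring opening I watch the bond that breaks, and bond orders are Wiberg bond orders in the IAO basis, at B3LYP-D3(BJ)/def2-SVP. Take the Z-alkene path: C8-C7 has made 50% of its change in bond order at the Z-alkene transition state. On the E-alkene path, C8-C7 has made 44% of its change in bond order at the E-alkene transition state.

Now for the heights of the two saddle points. The level is ωB97M-V/def2-TZVP//B3LYP-D3(BJ)/def2-SVP in the gas phase and the energies are given in electronic energy, unless something else is named; a barrier is counted from the reactant at its lowest located minimum. For the two ring openings, the barrier in electronic energy above the reactant at its lowest located minimum at ωB97M-V/def2-TZVP//B3LYP-D3(BJ)/def2-SVP in the gas phase on the E-alkene path, 33.8 kcal/mol, and that on the Z-alkene path, 33.6 kcal/mol, are about the same. Written as a single gap, the barrier in electronic energy above the reactant at its lowest located minimum at ωB97M-V/def2-TZVP//B3LYP-D3(BJ)/def2-SVP in the gas phase of the Z-alkene path and that of the E-alkene path lie 0.2 kcal/mol apart, which counts as about the same. On the fork as a whole, the Z-alkene path and the E-alkene path lie too close to name a winner.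

What sets the two transition states apart, if anything? Where do they stand between the ring and the open chain? The transition state is central in both paths. And the breaking bond, set side by side on the two paths? The share of its change in bond order that C8-C7 has made at the E-alkene transition state, 44%, is smaller than that at the Z-alkene transition state, 50%.

Now the energy of the two open chains. The reaction energy in electronic energy between the separate, relaxed molecules of the two sides at ωB97M-V/def2-TZVP//B3LYP-D3(BJ)/def2-SVP in the gas phase on the E-alkene path, -12.1 kcal/mol, is lower than that on the Z-alkene path, -10.5 kcal/mol. A second pair of barriers comes from the method that built the geometries: the barrier in electronic energy above the reactant at its lowest located minimum at B3LYP-D3(BJ)/def2-SVP in the gas phase on the E-alkene path, 30.2 kcal/mol, and that on the Z-alkene path, 30.6 kcal/mol, are about the same.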